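`N[C:4](O)([NH:5]O)[CH2:9][OH:7]`

On the board we have C4 carrying an amino group, a hydroxyl group and N5, a nitrogen that bears a hydroxyl group of its own. C4 is joined to C9, a methylene carbon bearing the hydroxyl oxygen O7. We write the step as `N[C:4](O)([NH:5]O)[CH2:9][OH:7]>>N[C:4](O)([OH:7])[CH2:9][NH:5]O`. Two bonds break, C4-N5 and C9-O7, and two form, C9-N5 and C4-O7. So N5 and O7 trade places between C4 and C9, and at the transition state the reacting atoms form a ring of four atoms.

What might one expect from these structures alone? The forecaster reasoned that two groups sliding past one another over one carbon-carbon bond would be costly. It thought that with no catalyst, no proton relay and no solvent nothing would ease the step. The forecaster argued that the amino and hydroxyl lone pairs on C4 would assist the loss of N5. It judged that the plain methylene C9 would have no comparable help in losing O7. The forecaster expected C4-N5 to change before C9-N5, and it expected the oxygen transfer to trail. It pictured a path in two stages, a first one of nitrogen movement and a second one of oxygen movement. The forecaster concluded that the transition state should be central, since the bond changes would be spread on either side of the saddle.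

Now let us walk along the path. Energies are given in electronic energy at B3LYP-D3(BJ)/def2-SVP in the gas phase, unless something else is named, and a barrier is counted from the minimum at the reactant end of the path. The bond orders are of Wiberg's kind, in the IAO basis and the charges are IAO charges.

We put a finger on C4-N5 and C9-O7. 27% into the stretch of the path in which the bonds change, the electronic energy at B3LYP-D3(BJ)/def2-SVP in the gas phase stands at 58.7 kcal/mol above the minimum at the reactant end of the path; C9-N5 is 2.23 Å long (bond order 0.07), C4-O7 is 2.34 Å long (0.03), C9-O7 is 1.59 Å long (0.84), C4-N5 is 2.05 Å long (0.60).

Where does the transition state lie? The transition state comes at 49% of the stretch of the path in which the bonds change. The blind forecast that the transition state would be central holds: the four forming and breaking bonds have made 47% of their change in bond order at the transition state, on average: by that measure (under 40% early, over 60% late) it is central; where it lies on the way, in per cent of the stretch, is another measure.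

How high is that saddle point? The calculation gives a 92.0 kcal/mol barrier in electronic energy above the minimum at the reactant end of the path at ωB97M-V/def2-TZVP//B3LYP-D3(BJ)/def2-SVP in the gas phase. Beside it stands an 89.1 kcal/mol barrier in electronic energy above the minimum at the reactant end of the path at B3LYP-D3(BJ)/def2-SVP in the gas phase. The blind forecast of 45.0 kcal/mol for the barrier in electronic energy above the minimum at the reactant end of the path at B3LYP-D3(BJ)/def2-SVP in the gas phase was 44.1 kcal/mol too low.

Do the bonds change together or one after the other? Along the path C4-O7 lags behind C4-N5. For the two bonds at N5, the blind forecast that C4-N5 would change before C9-N5 along the path has the numbers leaning in its favour: they put C4-N5 ahead early on the path, though not by enough on every measure for a firm call. The forecast that the path would run in two stages does not hold: the path has a single stage.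

Then we look at C9-N5 and C4-O7: 75% into the stretch of the path in which the bonds change, the electronic energy at B3LYP-D3(BJ)/def2-SVP in the gas phase stands at 51.8 kcal/mol above the minimum at the reactant end of the path; C9-N5 is 1.55 Å long (bond order 0.92), C4-O7 is 2.05 Å long (0.52), C9-O7 is 2.27 Å long (0.04), C4-N5 is 2.37 Å long (0.05). The point at 75% of that stretch is not the path's end: its energy stands 57.4 kcal/mol above the minimum at the product end of the path. The step as a whole has a reaction energy in electronic energy between the minima at the two ends of the path at B3LYP-D3(BJ)/def2-SVP in the gas phase that comes to -5.6 kcal/mol.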